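`[CH:5]#[N+:9][NH-:2].CCOC(=O)[C:3]#[CH:4]`

Two bonds have to be made: C5-C4 forms and N2-C3 forms. Nothing as drawn is broken. The three-atom partner `[CH:5]#[N+:9][NH-:2]` carries C5 at one end and N2 at the other, with N9 between them; as drawn, N9 bears a positive formal charge and N2 a negative one. The alkyne `CCOC(=O)[C:3]#[CH:4]` offers C3, the carbon that holds the ester group, and C4, the unsubstituted end. In this orientation the carbon end C5 meets C4, and the nitrogen end N2 meets the ester-bearing C3. The triple bond C5-N9 drops to a double bond in the drawn product, and the triple bond C4-C3 is drawn as a double bond of the new ring. The product `CCOC(=O)[c:3]1[nH:2][n:9][cH:5][cH:4]1` is a five-membered heterocycle in which N2 keeps its hydrogen and stands next to the carbon with the ester group. At the saddle point the reacting atoms C5, N9, N2, C3 and C4 form a ring of five atoms. The saddle point and the minima on both sides of it were optimised at B3LYP-D3(BJ)/def2-SVP in the gas phase; every other level enters as a single point on those structures.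

How high is the climb from the two free molecules to this saddle point? How does the number change when the energy is evaluated at another level? And what does the closing of the ring give back? On conventions, what follows is electronic energy at B3LYP-D3(BJ)/def2-SVP in the gas phase wherever nothing else is named, with each barrier counted from the separated molecules. At the geometry's own level the calculation finds a barrier in electronic energy above the separated molecules at B3LYP-D3(BJ)/def2-SVP in the gas phase that comes to 1.5 kcal/mol. The step ends with a reaction energy of -119.1 kcal/mol in electronic energy between the separate, relaxed molecules of the two sides at B3LYP-D3(BJ)/def2-SVP in the gas phase.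

The next level in turn yields a barrier in electronic energy above the separated molecules at M06-2X/6-31G(d)//B3LYP-D3(BJ)/def2-SVP in the gas phase that comes to 2.6 kcal/mol. Against the geometry's own level, in electronic energy in the gas phase, the change from B3LYP-D3(BJ)/def2-SVP to M06-2X/6-31G(d)//B3LYP-D3(BJ)/def2-SVP raises the barrier, counted from the separated molecules, by 1.1 kcal/mol. For the whole step this level has a reaction energy of -125.2 kcal/mol in electronic energy between the separate, relaxed molecules of the two sides at M06-2X/6-31G(d)//B3LYP-D3(BJ)/def2-SVP in the gas phase.

Two levels remain, which share a name and differ in basis set. The one that keeps the basis set of the geometry comes with a barrier in electronic energy above the separated molecules at ωB97X-D/def2-SVP//B3LYP-D3(BJ)/def2-SVP in the gas phase that comes to 4.3 kcal/mol. Here in electronic energy in the gas phase, the change from B3LYP-D3(BJ)/def2-SVP to ωB97X-D/def2-SVP//B3LYP-D3(BJ)/def2-SVP raises the barrier, counted from the separated molecules, by 2.8 kcal/mol. Its value for the step as a whole is a reaction energy of -127.3 kcal/mol in electronic energy between the separate, relaxed molecules of the two sides at ωB97X-D/def2-SVP//B3LYP-D3(BJ)/def2-SVP in the gas phase.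

With the other basis set the computed result is a barrier in electronic energy above the separated molecules at ωB97X-D/def2-TZVP//B3LYP-D3(BJ)/def2-SVP in the gas phase that comes to 6.6 kcal/mol. The step then closes with a reaction energy of -119.0 kcal/mol in electronic energy between the separate, relaxed molecules of the two sides at ωB97X-D/def2-TZVP//B3LYP-D3(BJ)/def2-SVP in the gas phase. Set beside the starting level, in electronic energy in the gas phase, the change from B3LYP-D3(BJ)/def2-SVP to ωB97X-D/def2-TZVP//B3LYP-D3(BJ)/def2-SVP raises the barrier, counted from the separated molecules, by 5.2 kcal/mol.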